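A forecaster working from the drawing alone can see two structures and a list of the bonds that change. It cannot see an energy, a distance or a bond order. The step as drawn is `C/[C:2](O)=[CH:6]\[C:1](=[O:8])[CH:7]=O>>C[C@:2](O)([CH:7]=O)[CH:6]=[C:1]=[O:8]`.

Start on the left. C2 carries a methyl group and a hydroxyl group, and it is double-bonded to C6. C6 is joined to C1, the ketone carbon that bears O8. C1 also carries C7, the carbon of an aldehyde, which makes C7 and its oxygen a formyl group attached to the ketone. Now the right side. The formyl group sits on C2, which has become a saturated carbon with four different groups on it: the methyl, the hydroxyl, the formyl and the chain through C6. C6, C1 and O8 make up a ketene. Reading across the arrow, C2-C7 forms and C1-C7 breaks. C2-C6 drops to a single bond, and C1-C6 rises to a double bond. The formyl group has moved from C1 across C6 to C2.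

The forecaster reasoned that the step must break a carbon-carbon single bond with no strong nucleophile or catalyst at hand. It would also cost the enol its conjugation with the dione. The forecaster thought the carbonyl of the moving formyl group should help by accepting electron density at the migrating carbon. The hydroxyl on C2 was thought to help that carbon accept the formyl carbon. The forecaster judged that the cost would outweigh these aids. The forecaster assumed a product less stable than the reactant, and an uphill step would follow from that. A step of this kind should have a late transition state. The new C2-C7 bond should then already be shorter than the breaking C1-C7 bond. The forecaster inferred a length for each of these two bonds from that picture.

Now to the calculation, and to the cost of the step. What follows is electronic energy at B3LYP-D3(BJ)/def2-SVP in the gas phase wherever nothing else is named, with each barrier counted from the minimum at the reactant end of the path. How high is the climb? The calculation gives a 62.5 kcal/mol barrier in electronic energy above the minimum at the reactant end of the path at B3LYP-D3(BJ)/def2-SVP in the gas phase. The blind forecast of 44.0 kcal/mol for the barrier in electronic energy above the minimum at the reactant end of the path at B3LYP-D3(BJ)/def2-SVP in the gas phase came out 18.5 kcal/mol too low. Between the two ends, the path runs in one stage. For the far end, the computed result is a 7.3 kcal/mol reaction energy in electronic energy between the minima at the two ends of the path at B3LYP-D3(BJ)/def2-SVP in the gas phase.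

Next come C1-C7 and C2-C7. The bond that breaks starts out as C1-C7 at 1.54 Å at the reactant end of the path. The optimised structure then has C1-C7 at 1.93 Å at the transition state. The forecast of 2.05 Å for C1-C7 came out 0.12 Å too long, which counts as a hit. The new bond ends up as C2-C7 at 1.54 Å at the product end of the path. The optimised structure at the top of the climb has C2-C7 at 2.22 Å at the transition state. For this new bond, the forecast of 1.90 Å for C2-C7 came out 0.32 Å too short. Side by side, C2-C7 at the transition state, 2.22 Å, is longer than C1-C7, 1.93 Å. The forecast that the new bond would already be shorter than the breaking bond does not hold.

In the calculation, four of the five labelled atoms form a ring at the transition state, and C1-O8, which is drawn as a double bond on both sides but changes in computed bond order, lies outside it. What about the electrons? By bond order is meant the Wiberg bond order in the IAO basis, by charge the IAO charge. The moving carbon starts as C7 with a charge of 0.23 e at the reactant end of the path and arrives as C7 with a charge of 0.12 e at the transition state. The carbon it leaves starts as C1 with a charge of 0.29 e at the reactant end of the path and arrives as C1 with a charge of 0.34 e at the transition state. The carbon it joins starts as C2 with a charge of 0.28 e at the reactant end of the path and arrives as C2 with a charge of 0.32 e at the transition state.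

How far have the bonds come? The computed structure has a bond order of 0.29 for C2-C7 and a bond order of 0.44 for C1-C7. Along the chain it has a bond order of 1.51 for C1-C6, a bond order of 1.77 for C1-O8 and a bond order of 1.12 for C2-C6. C2-C7 has made 31% of its change in bond order, and C1-C7 has made 54% of its change in bond order. On average the two forming and breaking bonds stand at 42% of their change in bond order. The step has a synchronicity of 0.73 at the transition state. As for the position of the saddle point, the blind forecast that the transition state would be late does not hold: the saddle point is central.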